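Notes to self on this step. Start with what is drawn. The first partner is `C/[CH:2]=[C:1](\N)[CH3:9]`: C1 carries an amino group and the methyl carbon C9, and it is doubly bonded to C2, which carries a methyl group and one hydrogen. H9 is one of the hydrogens on C9. The second partner is `C/[N:6]=[CH:7]/C`: N6 bears a methyl group and is doubly bonded to C7, which has a methyl group and a hydrogen. The product is `C[NH:6][CH:7](C)[CH:2](C)[C:1](N)=[CH2:9]`.

Bookkeeping of the bonds. C7-C2 forms and N6-H9 forms, while C9-H9 breaks. C1-C2 drops to a single bond, C9-C1 rises to a double bond, and C7-N6 drops to a single bond. The reacting atoms C2, C1, C9, H9, N6 and C7 form a ring of six atoms at the transition state.

What would one expect from the drawings alone? The forecaster reasoned that the amino group on C1 makes C2 the nucleophilic end and that C7 is the electrophilic end of the imine. It expected C2 to reach for C7 at the outset, so that N6 would turn basic and only then pull H9 off C9. The path should therefore pass one transition state but run in two stages, with carbon-carbon bonding ahead and hydrogen transfer behind. Within the hydrogen transfer, the forecaster thought that C9-H9 would loosen before N6-H9 is made, since the nitrogen would have to swing into position. The forecaster argued that no withdrawing group helps and that the methyl groups on C2 and C7 should add some cost, and from this it guessed the barrier. The forecaster pictured a transition state midway between complex and product, since it thought that the reaction would release a moderate amount of energy.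

Now the calculation. Conventions to keep straight: what follows is electronic energy at B3LYP-D3(BJ)/def2-SVP in the gas phase wherever nothing else is named, with each barrier counted from the complex of the two partners. Also, the charges are IAO charges and the bond orders are of Wiberg's kind, in the IAO basis.

Walking from the reactant end, the place to stop is the top, with an eye on the two forming bonds and on the carbon-hydrogen bond that gives up H9. 53% into the stretch of the path in which the bonds change, the electronic energy at B3LYP-D3(BJ)/def2-SVP in the gas phase stands at 28.2 kcal/mol above the complex of the two partners; C7-C2 is 2.12 Å long (bond order 0.45), N6-H9 is 1.34 Å long (0.43), C9-H9 is 1.37 Å long (0.47). On the shape of the path, the blind forecast that the path would run in two stages does not hold: the path has a single stage. The forecast that C9-H9 would change before N6-H9 along the path stays open: the calculation does not settle it. As to where the top lies, the forecast that the transition state would be central holds: judged by how far the bond changes have come, the transition state is central.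

How high is the top? The saddle point corresponds to a barrier of 28.2 kcal/mol in electronic energy above the complex of the two partners at B3LYP-D3(BJ)/def2-SVP in the gas phase. A single-point energy on the same geometry yields a barrier of 34.5 kcal/mol in electronic energy above the complex of the two partners at ωB97M-V/def2-TZVP//B3LYP-D3(BJ)/def2-SVP in the gas phase. For the height, the blind forecast of 26.0 kcal/mol for the barrier in electronic energy above the complex of the two partners at B3LYP-D3(BJ)/def2-SVP in the gas phase came out 2.2 kcal/mol too low.

Next, look near the product end, where the thing to check is the carbon-carbon distance and where H9 sits. 95% into the stretch of the path in which the bonds change, the electronic energy at B3LYP-D3(BJ)/def2-SVP in the gas phase stands at 2.8 kcal/mol above the complex of the two partners; C7-C2 is 1.75 Å long (bond order 0.86), N6-H9 is 1.02 Å long (0.85), C9-H9 is 2.00 Å long (0.05).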